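`C[CH:2]=[N+:3]=[N-:7].CS[C:4](C)=[CH2:9]`

Two bonds have to be made here, C2-C9 and N7-C4, and none has to be broken outright. The reaction as drawn is `C[CH:2]=[N+:3]=[N-:7].CS[C:4](C)=[CH2:9]>>CS[C@:4]1(C)[N:7]=[N:3][C@@H:2](C)[CH2:9]1`. Two bonds lose their double bond on the way across the arrow: C2-N3 drops to a single bond, and C9-C4 drops to a single bond. As drawn, from left to right, this step is a 1,3-dipolar cycloaddition of a diazo compound to an alkene.

Take the partners one at a time. In `C[CH:2]=[N+:3]=[N-:7]` the three atoms C2, N3 and N7 form a chain. C2 carries a methyl group and a hydrogen and is doubly bonded to N3, which bears the formal positive charge, while the terminal atom N7 bears the formal negative charge. In `CS[C:4](C)=[CH2:9]` the methylene carbon C9 is doubly bonded to C4, and C4 carries a methyl group and a methylthio group, joined through sulfur.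

The product `CS[C@:4]1(C)[N:7]=[N:3][C@@H:2](C)[CH2:9]1` holds a ring of five atoms, running C2, N3, N7, C4, C9 and back to C2. The charges are gone from the drawing, and N3-N7 is drawn double on both sides of the arrow. C4 keeps its methyl and methylthio groups, C2 keeps its methyl group and its hydrogen, and C9 is now the ring methylene between them.

From the drawing we turn to the path. For everything that comes, the level is B3LYP-D3(BJ)/def2-SVP in the gas phase, the energies are given in electronic energy and a barrier is counted from the complex of the two partners, unless something else is named. In the same way, by bond order is meant the Wiberg bond order in the IAO basis.

Where on the path does the transition state lie? 34% of the stretch of the path in which the bonds change lies before the transition state.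

Which distances and which energy belong to C2-C9 and N7-C4 at that place? 34% into the stretch of the path in which the bonds change, the electronic energy at B3LYP-D3(BJ)/def2-SVP in the gas phase stands at 16.6 kcal/mol above the complex of the two partners; C2-C9 is 2.21 Å long (bond order 0.35), N7-C4 is 2.39 Å long (0.25).

How high is the barrier? The calculation gives a 16.6 kcal/mol barrier above the complex of the two partners, in electronic energy at B3LYP-D3(BJ)/def2-SVP in the gas phase. Beside it stands an 18.3 kcal/mol barrier above the complex of the two partners, in electronic energy at ωB97M-V/def2-TZVP//B3LYP-D3(BJ)/def2-SVP in the gas phase.

How far have the forming bonds come at the transition state? At the transition state the two forming bonds stand, on average, at 31% of their change in bond order; under 40% counts as early and over 60% as late, so it is early; the per cent of the stretch measures something else, the place on the way. The path has a single stage.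

Past the barrier, the atoms to watch stay the same: C2 with C9, and N7 with C4. 96% into the stretch of the path in which the bonds change, the electronic energy at B3LYP-D3(BJ)/def2-SVP in the gas phase stands at 22.5 kcal/mol below the complex of the two partners; C2-C9 is 1.57 Å long (bond order 0.97), N7-C4 is 1.70 Å long (0.84). The point at 96% of that stretch is not the path's end: its energy stands 8.0 kcal/mol above the minimum at the product end of the path. The step as a whole comes with a reaction energy that comes to -30.5 kcal/mol between the minima at the two ends of the path, in electronic energy at B3LYP-D3(BJ)/def2-SVP in the gas phase. With the geometries unchanged, a better level, ωB97M-V/def2-TZVP, gives this step a reaction energy of -38.4 kcal/mol.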